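`CCOC(=O)c1cccc([C:1]2=[CH:10][C:9](=[O:6])[C:2](=[O:3])[O:4]2)c1`

A benzene ring stands on C1 of the five-membered ring in the reaction `CCOC(=O)c1cccc([C:1]2=[CH:10][C:9](=[O:6])[C:2](=[O:3])[O:4]2)c1>>CCOC(=O)c1cccc([C:1]([CH:10]=[C:9]=[O:6])=[O:4])c1.[C-:2]#[O+:3]`, and that benzene ring also carries an ethyl ester group meta to C1. As drawn, from left to right, this step is a loss of carbon monoxide from a furan-2,3-dione to an alpha-oxoketene.

On the left stands one molecule, whose five-membered ring is made up of C1, C10, C9, C2 and O4. C1 is doubly bonded to C10, which bears one hydrogen. C9 and C2 are neighbouring carbonyl carbons, C9 carrying O6 and C2 carrying O3, each by a double bond. O4 is the ring oxygen, singly bonded to both C1 and C2, and with O3 on C2 this makes C2 the carbonyl carbon of a cyclic ester. On the right stand two molecules. One is the open-chain alpha-oxoketene, a chain of C1, C10 and C9 with the benzene ring and O4 on C1 and with O6 on C9. The other is carbon monoxide, made up of C2 and O3 alone and drawn with a triple bond, a formal negative charge on C2 and a formal positive charge on O3. Two bonds break, O4-C2 and C2-C9, and both belong to C2. The product side has no bond between atoms that were apart in the ring. O4-C1 rises to a double bond. C9-C10 rises to a double bond. C10-C1 drops to a single bond.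

Only the level of the energy changes: the geometries are those of B3LYP-D3(BJ)/def2-SVP; reaction energies are differences between the separate, relaxed molecules of the two sides; electronic energies in the gas phase are used throughout. For this step the calculation gives a reaction energy of 21.6 kcal/mol at B3LYP-D3(BJ)/def2-SVP and of 15.1 kcal/mol at B3LYP-D3(BJ)/def2-TZVP: a shift of -6.5 kcal/mol. Among the 350 steps counted for this class, the shift has a median of -6.6 kcal/mol, eight of ten from -7.7 kcal/mol to -6.1 kcal/mol; among those counted, this step lies inside that span. As to a further step of the class, the class's rule gives its reaction energy at B3LYP-D3(BJ)/def2-TZVP as the one at B3LYP-D3(BJ)/def2-SVP less 6.6 kcal/mol, usually to within 1.1 kcal/mol (how far the span above reaches from its median); it is the shift's spread that the margin measures: how near either level comes to the true value is another matter. Worked on this step, 21.6 kcal/mol less 6.6 kcal/mol makes 15.0 kcal/mol, against 15.1 kcal/mol at B3LYP-D3(BJ)/def2-TZVP; 0.1 kcal/mol apart, inside the margin.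

How often such an estimate holds was counted on some computed cases of the class; for further cases it may hold less often.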